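The bonds to be made and broken can be read off `CN/[CH:3]=[NH+:9]\[CH2-:1].[CH4:7]>>CN[CH2:3][NH:9][CH2:1][CH3:7]`: C1-C7 and C3-H7 form, and C7-H7 breaks. Sorted by what happens to the bonds, this step stands with steps that start from two molecules, from a public data set, recomputed at one level, in which likewise a carbon-carbon bond forms, a carbon-hydrogen bond forms, a carbon-hydrogen bond breaks and a carbon-nitrogen double bond becomes a single bond. For the class it counts which bonds change and which of them share an atom, nothing else in the molecules; no member has more than 10 non-hydrogen atoms.

One reactant, `CN/[CH:3]=[NH+:9]\[CH2-:1]`, is a neutral molecule built on the chain of C3, N9 and C1. C3 carries a methylamino group and one hydrogen and is joined to N9 by a double bond. N9 carries one hydrogen and the formal positive charge. C1, joined to N9 by a single bond, is a methylene end with the formal negative charge. The other reactant, `[CH4:7]`, is methane: C7 with H7 and three further hydrogens. The two carbon ends of the chain are the atoms that receive the parts of the methane, the methyl carbon C7 at C1 and the hydrogen H7 at C3. C3-N9 drops to a single bond. The product, `CN[CH2:3][NH:9][CH2:1][CH3:7]`, is a diamine with no formal charge on any atom: C1 now bears C7 as the methyl end of an ethyl group on N9, C3 bears the former H7 beside its original hydrogen and stands between two amine nitrogens, and N9 bears C1, C3 and its hydrogen.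

Both barriers count from the separated molecules, at B3LYP-D3(BJ)/def2-SVP, with geometries and harmonic frequencies of that level, as ideal gases at 298.15 K and 1 atm each; in this class two molecules meet at the saddle point. The Gibbs free energy of activation is the electronic barrier plus the changes in zero-point energy and thermal enthalpy, plus the entropy term, which is minus the temperature times the change in entropy. In free energy the barrier of this step reads 43.5 kcal/mol, in electronic energy 34.3 kcal/mol: they differ by the correction, +9.2 kcal/mol. By itself the entropy term is +10.3 kcal/mol: two molecules that moved freely are one unit at the saddle point, and that motion is now vibration. Among 64 steps of this class the correction runs from +8.0 kcal/mol to +11.4 kcal/mol in four cases of five, with +9.7 kcal/mol as its median; the step told here lies inside that range. To estimate a further step of this class, add 9.7 kcal/mol to its electronic barrier and expect to be within 1.7 kcal/mol, as for at least four in five counted steps. Checked on this step itself: 44.0 kcal/mol from the rule, 43.5 kcal/mol from the calculation, a distance of 0.5 kcal/mol, inside the margin.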